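Bonds to make in `CC(C)O[C:2](=[O:1])[CH:4]=[C:6]=[O:5].C1CC1[CH:10]=[O:8]>>CC(C)O[C:2]1=[CH:4][C:6](=[O:5])[O:8][C@@H:10](C2CC2)[O:1]1`: O1-C10 and C6-O8. None has to break outright. The step drawn here, read from left to right, is a [4+2] cycloaddition of an alpha-oxoketene with a carbonyl compound to a 1,3-dioxin-4-one. Partner A is `CC(C)O[C:2](=[O:1])[CH:4]=[C:6]=[O:5]`, which bears O1, C2, C4, O5 and C6, and partner B is `[O:8]=[CH:10]C1CC1`, which bears O8 and C10.

Reading the drawing: C2 carries the isopropoxy group, C6 is the ketene carbon, double-bonded to both C4 and O5, and C10 carries a cyclopropyl ring and one hydrogen. The product has a six-membered ring. To get there, O1-C2 drops to a single bond, C2-C4 rises to a double bond, C4-C6 drops to a single bond, and C10-O8 drops to a single bond. Open questions: do the two new bonds come along evenly, or has one of them got further at the saddle point? Which partner gives electrons? How high is the climb, and where does the step end?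

Note to self on definitions: the charges are IAO charges and the bond orders are of Wiberg's kind, in the IAO basis, at B3LYP-D3(BJ)/def2-SVP. The optimised saddle point has lengths of 2.20 Å for O1-C10 and 1.80 Å for C6-O8 at the transition state. The end of the path has an O1-C10 distance of 1.45 Å at the product end of the path and a C6-O8 distance of 1.40 Å. Back at the saddle point, the calculation has an O1-C10 bond order of 0.16 at the transition state and a C6-O8 bond order of 0.42. O1-C10 has covered 18% of the way to its product bond order, while C6-O8 has covered 44% of the way to its product bond order. At the transition state, C6-O8 is further along than O1-C10. The motion across the saddle has a single imaginary frequency of 194i cm-1, and C6-O8 makes up 68% of the stretching of the two forming bonds in the imaginary mode. The carbonyl of partner B stands at a C10-O8 bond order of 1.58 at the transition state, the ester carbonyl at an O1-C2 bond order of 1.54. On average the two forming bonds stand at 31% of their change in bond order, and this is an early transition state.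

Now the direction of electron flow. Partner B has given up 0.21 e of charge at the transition state, and partner A has taken up 0.21 e of charge at the transition state. Along the path, the aldehyde oxygen goes from O8 with a charge of -0.41 e at the reactant end of the path to O8 with a charge of -0.34 e at the transition state.

Next, the energies. Unless something else is named, an energy here is an enthalpy at PBE0-D3(BJ)/def2-TZVP on geometries from B3LYP-D3(BJ)/def2-SVP in the gas phase and a barrier is counted from the separated molecules. For the climb, the calculation gives a barrier of 3.2 kcal/mol above the separated molecules, in enthalpy at PBE0-D3(BJ)/def2-TZVP//B3LYP-D3(BJ)/def2-SVP in the gas phase. The step ends with a reaction energy that comes to -16.8 kcal/mol between the separate, relaxed molecules of the two sides, in enthalpy at PBE0-D3(BJ)/def2-TZVP//B3LYP-D3(BJ)/def2-SVP in the gas phase.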